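Student: How close can somebody get to the transition state of this reaction from the drawn structures alone?

Tutor: Let us begin with what the forecaster could see, and what it could not. It had the two structures, the bonds that change, the level, the medium and the questions to answer. It saw no number of the calculation. So we will go the same way, starting with the molecules and coming to the numbers only when the reasoning has reached them.

Partner A is `[CH2:9]=[CH:3]/[CH:1]=[CH:5]/C`, which bears C1, C3, C5 and C9, and partner B is `O=C1C=CC(=O)[C:4](Br)=[CH:8]1`, which bears C4 and C8. Partner A is a chain of four carbons in the order C5, C1, C3, C9, with a methyl group on C5 and an unsubstituted end at C9. Partner B is a six-membered ring with two carbonyl groups. It has a bromine on C4 and a hydrogen on C8, and each of these two carbons is joined to a carbonyl carbon. Two bonds form, C9-C4 and C5-C8. C4-C8 drops to a single bond, as do C1-C5 and C9-C3, and C3-C1 rises to a double bond. The new ring in the product holds C5, C1, C3, C9, C4 and C8, which makes six atoms, and the arrangement at hand is the endo one.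

Now follow the forecaster. It reasoned that the two carbonyl groups and the bromine should make partner B strongly electron-poor. The forecaster argued that the step should be driven by donation from partner A into partner B. It reasoned that the methyl group on C5 should make C9 the richer end of partner A. The forecaster judged C4 to be the more electrophilic carbon of partner B. It expected a good electronic match at C9-C4 and a weaker one at C5-C8. The forecaster concluded that C9-C4 should be the shorter forming bond at the transition state and that C5-C8 should be the longer one. It expected a low barrier on account of an activated partner B and a donor-substituted partner A. The forecaster reasoned that a strongly exothermic step should have a transition state resembling the reactants, and it concluded that the transition state should be early.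

Now to the calculation. What follows is electronic energy at ωB97M-V/def2-TZVP on geometries from B3LYP-D3(BJ)/def2-SVP in the gas phase wherever nothing else is named, with each barrier counted from the separated molecules. How does the path run? The path runs in one stage. Across the whole step the calculation has a reaction energy in electronic energy between the separate, relaxed molecules of the two sides at ωB97M-V/def2-TZVP//B3LYP-D3(BJ)/def2-SVP in the gas phase that comes to -43.2 kcal/mol. And how high is the climb to the saddle point? With the saddle point and the minima on both sides kept as optimised at B3LYP-D3(BJ)/def2-SVP, the barrier in electronic energy above the separated molecules in the gas phase comes to 6.2 kcal/mol at B3LYP-D3(BJ)/def2-SVP, 20.9 kcal/mol at B3LYP/6-31G(d), 10.6 kcal/mol at B3LYP-D3(BJ)/def2-TZVP, 7.5 kcal/mol at PBE0-D3(BJ)/def2-TZVP and 12.7 kcal/mol at ωB97M-V/def2-TZVP. The blind forecast of 14.0 kcal/mol for the barrier in electronic energy above the separated molecules at ωB97M-V/def2-TZVP//B3LYP-D3(BJ)/def2-SVP in the gas phase was 1.3 kcal/mol too high, which counts as a hit.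

Next comes the geometry of that saddle point. The optimised structure has a C9-C4 distance of 2.24 Å at the transition state. The forecast of 2.18 Å for C9-C4 was 0.06 Å too short, which counts as a hit. The second forming bond comes with a C5-C8 distance of 2.20 Å. The forecast of 2.35 Å for C5-C8 was 0.15 Å too long, which counts as a hit. For scale, the same two bonds end up with a C9-C4 distance of 1.52 Å at the product end of the path and a C5-C8 distance of 1.57 Å.

Now look at the frontier orbitals of the separate molecules. Partner A has the HOMO of partner A at -6.2 eV at B3LYP-D3(BJ)/def2-SVP and the LUMO of partner A at -0.8 eV at B3LYP-D3(BJ)/def2-SVP. Partner B has the HOMO of partner B at -7.7 eV at B3LYP-D3(BJ)/def2-SVP and the LUMO of partner B at -3.9 eV at B3LYP-D3(BJ)/def2-SVP. Set against each other, the gap from the HOMO of partner A to the LUMO of partner B at B3LYP-D3(BJ)/def2-SVP, 2.3 eV, is smaller than the gap from the HOMO of partner B to the LUMO of partner A at B3LYP-D3(BJ)/def2-SVP, 6.9 eV.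

That leaves the electrons at the saddle point. The bond orders are of Wiberg's kind, in the IAO basis and the charges are IAO charges, at B3LYP-D3(BJ)/def2-SVP. Looking at the charges, partner A has given up 0.23 e of charge at the transition state, and partner B has taken up 0.23 e of charge at the transition state. For the two forming bonds, the bond order of C9-C4 at the transition state, 0.36, and that of C5-C8, 0.37, are about the same. Along the chain of partner A the calculation shows a bond order of 1.43 for C3-C1 at the transition state, a bond order of 1.46 for C9-C3 and a bond order of 1.40 for C1-C5. The ring of partner B contributes a bond order of 1.37 for C4-C8. How far have the forming bonds come? C9-C4 stands at 34% of its change in bond order, and C5-C8 stands at 38% of its change in bond order. The two forming bonds have made 36% of their change in bond order on average, with a synchronicity of 0.94 at the transition state. The blind forecast that the transition state would be early holds: this is an early transition state.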